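The opening thought on seeing `CC(C)[C:7](=[CH2:1])[CH2:5][S:2][C:6]#[N:8]>>CC(C)[C:7]([CH2:1][N:8]=[C:6]=[S:2])=[CH2:5]` is of a chain of six atoms, running from C1 through C7, C5, S2 and C6 to N8.

The step drawn here, read from left to right, is a [3,3]-sigmatropic rearrangement of an allylic cyanate or thiocyanate to an isocyanate or isothiocyanate.

The structures settle what has to change. On the left, C1 and C7 share a double bond, C5 links C7 to S2, and S2 carries C6, which is triply bonded to N8. C7 also bears the isopropyl group. Across the arrow, N8-C1 forms and S2-C5 breaks. C7-C1 drops to a single bond, while C5-C7 rises to a double bond and C6-S2 rises to a double bond. N8-C6 ends as a double bond in the drawing.

How high should the barrier be? The forecaster pictured the six atoms as one cyclic array. It reasoned, mistakenly, that C7 would carry partial allyl-radical or allyl-cation character at the transition state; such character belongs to the end carbons of the allyl unit, C1 and C5. From that mistaken premise it argued that the isopropyl group should stabilise that character and bring the barrier somewhat below that of the parent allyl case. The forecaster also expected some entropic cost for folding the chain into a cyclic arrangement. From these thoughts it inferred a figure for the barrier.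

How long should the two changing bonds be at the transition state? The forecaster expected a rather dissociative transition state. It reasoned that sulfur bonds are long and soft, so S2-C5 should be stretched past its normal value. The forecaster also expected N8-C1 to remain some way from its final length.

Where should the transition state lie on the path? The forecaster reasoned that the breaking bond would have extended by a fraction similar to the one by which the forming bond would remain unformed. It also assumed a moderate driving force. It concluded that the transition state should sit centrally between reactant and product.

Now the energies. What follows is free energy (low modes after Grimme, 1 atm) at ωB97M-V/def2-TZVP on geometries from B3LYP-D3(BJ)/def2-SVP in the gas phase, with each barrier counted from the minimum at the reactant end of the path, wherever nothing else is named. The balance of the whole step is a reaction energy that comes to -2.8 kcal/mol in free energy (low modes after Grimme, 1 atm) between the minima at the two ends of the path at ωB97M-V/def2-TZVP//B3LYP-D3(BJ)/def2-SVP in the gas phase. For the climb, the calculation gives a barrier of 26.3 kcal/mol in free energy (low modes after Grimme, 1 atm) above the minimum at the reactant end of the path at ωB97M-V/def2-TZVP//B3LYP-D3(BJ)/def2-SVP in the gas phase. The blind forecast of 26.0 kcal/mol for the barrier in free energy (low modes after Grimme, 1 atm) above the minimum at the reactant end of the path at ωB97M-V/def2-TZVP//B3LYP-D3(BJ)/def2-SVP in the gas phase proved 0.3 kcal/mol too low, which counts as a hit.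

What do the two changing bonds look like at the saddle point? The breaking bond starts from an S2-C5 distance of 1.87 Å at the reactant end of the path. The optimised structure then has an S2-C5 distance of 2.59 Å at the transition state. The forecast of 2.45 Å for S2-C5 proved 0.14 Å too short, which counts as a hit.

The forming bond ends the path with an N8-C1 distance of 1.43 Å at the product end of the path. At the saddle point there stands an N8-C1 distance of 2.16 Å at the transition state. The forecast of 2.22 Å for N8-C1 proved 0.06 Å too long, which counts as a hit.

What motion carries the molecule across? The saddle point has a single imaginary frequency of 273i cm-1. N8-C1 makes up 70% of the stretching of the two forming and breaking bonds in the imaginary mode, and S2-C5 makes up 30% of the stretching of the two forming and breaking bonds in the imaginary mode. Is there any stop on the way? The path runs in one stage.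

Now to the electrons at the saddle point. The bond orders are of Wiberg's kind, in the IAO basis and the charges are IAO charges, at B3LYP-D3(BJ)/def2-SVP. The two bonds of the drawing appear there as N8-C1 with a bond order of 0.30 at the transition state and S2-C5 with a bond order of 0.33. In the heteroatom part of the ring of atoms the calculation has C6-S2 with a bond order of 1.51 and N8-C6 with a bond order of 2.41. The carbon part has C5-C7 with a bond order of 1.49 and C7-C1 with a bond order of 1.42.

The charges on the two heteroatoms complete that view. Sulfur has 0.22 e on S2 at the reactant end of the path and -0.01 e on S2 at the transition state. Nitrogen has -0.23 e on N8 at the reactant end of the path and -0.30 e on N8 at the transition state.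

How far has each bond come, and in what sequence? N8-C1 stands at 30% of its change in bond order, and S2-C5 stands at 65% of its change in bond order. At the transition state, S2-C5 is further along than N8-C1, and along the path S2-C5 changes before N8-C1. The two forming and breaking bonds have made 48% of their change in bond order on average at the transition state. The blind forecast that the transition state would be central holds: this is a central transition state.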